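The bonds to be made and broken can be read from `c1ccc([C:3]2(c3ccccn3)[N:6]=[N:8][CH2:5][S:2]2)nc1>>c1ccc([C-:3](c2ccccn2)[S+:2]=[CH2:5])nc1.[N:6]#[N:8]`: C5-N8 and N6-C3 break, and no pair of atoms that stands unbonded on the left is joined on the right.

As drawn, from left to right, this step is a loss of dinitrogen from a 2,5-dihydro-1,3,4-thiadiazole to a reactive thiocarbonyl ylide, which goes on to a thiirane in the Barton-Kellogg olefination.

What is the reactant? It is `c1ccc([C:3]2(c3ccccn3)[N:6]=[N:8][CH2:5][S:2]2)nc1`, a neutral molecule built on a five-membered ring of S2, C3, N6, N8 and C5. The ring holds one sulfur, two nitrogens and two carbons, and S2 bridges the two carbons.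

What sits at the reacting atoms? C3 is a carbon with four bonds to four other atoms: S2, N6 and two pyridine rings, each attached through the carbon next to its ring nitrogen. C5 is a methylene carbon, with two hydrogens beside its bonds to S2 and N8. N6 and N8 share a double bond and carry no other substituent.

What leaves the ring? N6 and N8 depart as the neutral, separate molecule `[N:6]#[N:8]`. N8-N6 rises to a triple bond.

What stays behind? The remaining fragment is the open-chain `[CH2:5]=[S+:2][C-:3](c1ccccn1)c1ccccn1`, and the five-membered ring is gone. C5-S2 rises to a double bond. S2 bears a formal positive charge, and C3, left with three bonded neighbours, bears a formal negative charge.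

In this class one molecule passes through the saddle point; its barriers here are measured from the reactant at its lowest located minimum, at B3LYP-D3(BJ)/def2-SVP, gas phase, on that level's own geometries and harmonic frequencies.

The zero-point energy is the vibrational energy left at absolute zero; the saddle point's share less the starting point's is added to the electronic barrier.

The correction of -2.5 kcal/mol carries this step's electronic barrier, 19.8 kcal/mol, to the barrier with zero-point energy, 17.3 kcal/mol.

A median correction of -2.5 kcal/mol comes from 36 counted steps of the class; the range -2.8 kcal/mol to -2.3 kcal/mol covers four of five; the step told here lies inside that range.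

Take 2.5 kcal/mol off a further step's electronic barrier to estimate its barrier with zero-point energy; of the class's counted steps at least four in five lay within the margin, 0.3 kcal/mol.

Here: 19.8 kcal/mol less 2.5 kcal/mol leaves 17.3 kcal/mol, against 17.3 kcal/mol computed: 0.0 kcal/mol apart, inside the margin.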